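How high is the barrier of this step, and which of its numbers should I quote?

Let us look first at what sits on the reacting atoms in the drawing: `CC(C)[N:2]=[N+:3]=[N-:9].Fc1cc(F)cc(C[C:7]#[CH:1])c1>>CC(C)[n:2]1[n:3][n:9][c:7](Cc2cc(F)cc(F)c2)[cH:1]1`. N2 carries the isopropyl group, N3 stands between N2 and N9, and N9 is the open end of the azide. C1 is the terminal alkyne carbon and bears a hydrogen. C7 is the internal alkyne carbon and carries a methylene group, which leads to a ring bearing two fluorine atoms. As drawn, from left to right, this step is a 1,3-dipolar cycloaddition of an azide to an alkyne. Two bonds form, N2-C1 and N9-C7. The product holds a five-membered ring.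

Before any calculation, here is how a forecaster looked at it. The forecaster reasoned that neither partner was activated. It judged the alkyl group to make the azide a modest dipole. The forecaster thought the methylene would insulate the triple bond from the ring. It reasoned that the fluorine atoms were too remote to matter much. The forecaster concluded that the barrier should be only slightly eased by the substituent on C7. For the energy of the whole step, the forecaster reasoned that two pi bonds would become two sigma bonds. It expected the new ring to release further energy. It also expected bare electronic energies to exaggerate that release.

Now we can turn to the calculation. Unless something else is named, barriers are counted from the separated molecules and given in electronic energy, in the gas phase, at ωB97M-V/def2-TZVP//B3LYP-D3(BJ)/def2-SVP. The calculation gives a barrier of 20.0 kcal/mol in electronic energy above the separated molecules at ωB97M-V/def2-TZVP//B3LYP-D3(BJ)/def2-SVP in the gas phase. The blind forecast of 27.0 kcal/mol for the barrier in electronic energy above the separated molecules at ωB97M-V/def2-TZVP//B3LYP-D3(BJ)/def2-SVP in the gas phase was 7.0 kcal/mol too high.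

Take the other numbers one kind of energy at a time. Zero-point energy comes next, with a barrier of 21.0 kcal/mol in electronic energy with zero-point energy above the separated molecules at ωB97M-V/def2-TZVP//B3LYP-D3(BJ)/def2-SVP in the gas phase. Enthalpy brings a barrier of 20.7 kcal/mol in enthalpy above the separated molecules at ωB97M-V/def2-TZVP//B3LYP-D3(BJ)/def2-SVP in the gas phase.

The free energy of activation is the free energy of the saddle point minus that of the starting molecules, at a stated temperature and standard state. Its first value is a barrier of 32.7 kcal/mol in free energy (harmonic, 1 atm) above the separated molecules at ωB97M-V/def2-TZVP//B3LYP-D3(BJ)/def2-SVP in the gas phase. At B3LYP-D3(BJ)/def2-SVP in the gas phase, free energy (harmonic, 1 atm) in place of electronic energy raises the barrier, counted from the separated molecules, by 12.7 kcal/mol. Treating the low modes differently brings a barrier of 34.4 kcal/mol in free energy (low modes after Grimme, 1 atm) above the separated molecules at ωB97M-V/def2-TZVP//B3LYP-D3(BJ)/def2-SVP in the gas phase. The standard state is the remaining choice, and here we find a barrier of 30.8 kcal/mol in free energy (harmonic, 1 M) above the separated molecules at ωB97M-V/def2-TZVP//B3LYP-D3(BJ)/def2-SVP in the gas phase. Its partner with the Grimme treatment is a barrier of 32.5 kcal/mol in free energy (low modes after Grimme, 1 M) above the separated molecules at ωB97M-V/def2-TZVP//B3LYP-D3(BJ)/def2-SVP in the gas phase.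

Now see where the step leads. The path ends with a reaction energy that comes to -71.6 kcal/mol in electronic energy between the minima at the two ends of the path at ωB97M-V/def2-TZVP//B3LYP-D3(BJ)/def2-SVP in the gas phase. The geometry level gives a reaction energy that comes to -69.4 kcal/mol in electronic energy between the minima at the two ends of the path at B3LYP-D3(BJ)/def2-SVP in the gas phase. The separated molecules give a reaction energy that comes to -75.7 kcal/mol in electronic energy between the separate, relaxed molecules of the two sides at ωB97M-V/def2-TZVP//B3LYP-D3(BJ)/def2-SVP in the gas phase. The blind forecast of -62.0 kcal/mol for the reaction energy in electronic energy between the separate, relaxed molecules of the two sides at ωB97M-V/def2-TZVP//B3LYP-D3(BJ)/def2-SVP in the gas phase was 13.7 kcal/mol too high.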